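`c1ccc(cc1)-n1[n:8][c:5]([c:4](/[CH:1]=[C:7]2/C(N(C(=O)S2)CCCn2c3ccccc3cc2)=O)[cH:11]1)-[c:6]1[c:2]([Cl:10])cc(Cl)c[cH:12]1`

The bond that turns here is C5-C6, the single link between a pyrazole ring and a dichlorophenyl ring. Here is the whole molecule: `c1ccc(cc1)-n1[n:8][c:5]([c:4](/[CH:1]=[C:7]2/C(N(C(=O)S2)CCCn2c3ccccc3cc2)=O)[cH:11]1)-[c:6]1[c:2]([Cl:10])cc(Cl)c[cH:12]1`

No bond forms or breaks: this is a biaryl-type turn through the plane. Hold the pyrazole still in your mind and spin the dichlorophenyl ring about that link. The rest of the drawing hangs from the pyrazole. C4 carries C1, and C1 joins C7 of a thiazolidinedione ring, a ring with sulfur, nitrogen and two carbonyl groups. The nitrogen of that ring bears a propyl chain ending in an indole. A plain phenyl ring sits on the other pyrazole nitrogen, away from the axis. A neural network potential named OrbMol v2 yielded geometries and energies.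

What stands beside the axis? Of the four atoms beside the axis, C2 bears a chlorine, C12 bears a hydrogen, C4 bears an alkene or imine carbon and N8 is bare. Now you can see what the drawing leaves open. As the spinning ring goes through the plane of the pyrazole, its edges can meet the pyrazole edges in two ways. Which pairing did this path take? At the top of the barrier C4 faces C12 and N8 faces C2. Only this passage was computed, not the one that brings C4 past C2.

How far must the ring swing to get there? The twist about C5-C6 reads 9° at the top of the barrier, against about 55° in the starting form and about 60° in the final form. The torsion C4-C5-C6-C2 measures -169° at the top of the barrier. Does the link itself give way? C5-C6 reads 1.48 Å at the top of the barrier, against 1.47 Å in the starting form and 1.47 Å in the final form. The angle N8-C5-C6 runs from 120° in the starting form to 121° at the top of the barrier and to 122° in the final form.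

Which atoms meet in the passage? Where C4 passes C12, H1···H12 closes to 1.93 Å at the top of the barrier. On the edge where N8 faces C2, the closest contact at the top of the barrier is N8···Cl10 at 2.88 Å. The potential was fitted to ωB97M-V/def2-TZVPD.

Does anything else move? C1-C4 turns as well on the way.

And what does the whole passage cost? Numbers mean gas-phase electronic energy, counted from the first minimum. The end lies at 0.0 kcal/mol against the start, which counts as level. Between those two forms the path climbs a 6.7 kcal/mol barrier. The path started from a single initial conformer.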